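`C[O:9][C:2](N)(N)[CH:1](C)[OH:4]`

On C2 of the reactant sit a methoxy group, joined through O9, and two amino groups; on the neighbouring C1 sit a methyl group, one hydrogen and a hydroxyl group, whose oxygen is O4: `C[O:9][C:2](N)(N)[CH:1](C)[OH:4]>>C[O:9][CH:1](C)[C:2](N)(N)[OH:4]`. Sorted by what happens to the bonds, this step stands with steps that start from one molecule, from two public data sets, recomputed at one level, in which likewise two carbon-oxygen bonds form and two carbon-oxygen bonds break. The class takes in which changing bonds share an atom and leaves out all else in a structure; in size the members go up to 9 non-hydrogen atoms.

What kind of molecule is the reactant? It is an open-chain alcohol with its hydroxyl group on C1. C2 carries no hydrogen: its four neighbours are O9, two nitrogens and C1.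

Which bonds change, and between which atoms? C2-O9 breaks and C1-O9 forms, so O9 with its methyl group passes from C2 to C1. C1-O4 breaks and C2-O4 forms in the same step, so O4 with its hydrogen passes from C1 to C2.

Which atoms make up the ring at the saddle point? The reacting atoms form a ring of four atoms there, in the order C1, O4, C2, O9.

What is new in the product? The product `C[O:9][CH:1](C)[C:2](N)(N)[OH:4]` is an ether at C1, which now bears the methoxy group; C2 now bears the hydroxyl group beside its two amino groups.

One level throughout, B3LYP-D3(BJ)/def2-SVP, geometries and harmonic frequencies included; 298.15 K, an ideal gas at 1 atm; in this class one molecule passes through the saddle point; each barrier is taken from the minimum at the reactant end of the path. A free energy of activation holds more than the electronic barrier: the changes in zero-point energy and thermal enthalpy, and the entropy change times minus the temperature. A correction of -5.7 kcal/mol leads from this step's barrier of 69.0 kcal/mol in electronic energy to 63.3 kcal/mol in free energy. A lone molecule gives up neither its translation nor much of its rotation on the way up, so the entropy term stays small: -2.0 kcal/mol. 127 steps counted for the class: a median correction of -3.5 kcal/mol, four in five between -4.9 kcal/mol and -2.6 kcal/mol; this step's correction lies under that range. A margin of 1.4 kcal/mol around the electronic barrier less 3.5 kcal/mol took in at least four in five of these steps: keep it for a further step. On this step the rule predicts 65.5 kcal/mol, the calculation finds 63.3 kcal/mol, 2.2 kcal/mol away, outside the margin.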